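`C(=C)[C@]1(C)C[C@H]([C@@]2([C@@H](CC[C@]3(CCC([C@@H]23)=O)[C@@H](C)[C@@H]1O)C)C)OC(=O)CSc1c[n:1]cc(c1)OC.c1([CH2:9][Br:7])ccc(cc1)F`

Two bonds are at stake, N1-C9 and C9-Br7, in `C(=C)[C@]1(C)C[C@H]([C@@]2([C@@H](CC[C@]3(CCC([C@@H]23)=O)[C@@H](C)[C@@H]1O)C)C)OC(=O)CSc1c[n:1]cc(c1)OC.c1([CH2:9][Br:7])ccc(cc1)F>>O(c1cc(SCC(=O)O[C@@H]2C[C@@](C=C)([C@H]([C@@H]([C@@]34CC[C@@H](C)[C@@]2([C@@H]3C(CC4)=O)C)C)O)C)c[n+:1](c1)[CH2:9]c1ccc(cc1)F)C.[Br-:7]`. N1-C9 forms and C9-Br7 breaks. In the reactants N1 is an uncharged ring nitrogen of the substrate and C9 is the methylene carbon of the fluorobenzyl bromide; in the products N1 carries a formal positive charge and Br7 stands alone as bromide. The drawing shows a halide displacement at carbon by a pyridine-type nitrogen. What has to be known before anyone quotes "the barrier"? How high does the saddle point stand, in which kind of energy, and above which zero? Each answer needs a convention: barriers count from the separate molecules, in gas-phase electronic energy, unless noted. The source of the energies and coordinates is OrbMol v2, a neural network potential. On that footing, the computation finds a barrier that comes to 18.7 kcal/mol in electronic energy above the separated molecules. Is bare electronic energy the right quantity to quote, though? The sceptic turns next to free energy, and its low modes need a word: in the treatment after Grimme, each vibration's entropy lies between that of a harmonic oscillator and that of a free rotor, closer to the rotor the softer the vibration, while zero-point energy and enthalpy stay harmonic. Treated so, the saddle point has a barrier that comes to 34.3 kcal/mol in free energy (low modes treated after Grimme, 298 K, 1 atm) above the isolated molecules. In free energy, the barrier counted from the separate molecules stands 15.6 kcal/mol higher than in electronic energy. Which zero, then? The two partners need not be counted apart: they also form a bound pair, and that pair offers a second zero. Back in electronic energy, the figure is a barrier that comes to 32.0 kcal/mol in electronic energy above the partners' complex. Counting from the complex of the two partners instead of the separated molecules adds 13.3 kcal/mol to the electronic barrier. And in free energy? The same saddle point has a barrier that comes to 32.2 kcal/mol in free energy above the complex of both partners. A single starting conformer lies behind the barrier. The potential approximates ωB97M-V with def2-TZVPD.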